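The one bond that has to be made in `COc1cccc([C:3]#[N+:5][N-:4]/[C:6](OC)=[N:2]/C)c1>>COc1cccc(-[c:3]2[n:2](C)[c:6](OC)[n:4][n:5]2)c1` is C3-N2, and the drawing shows no bond that has to break. C3 carries a phenyl ring with a methoxy group and is drawn triply bonded to N5, which bears the formal positive charge. N4, next to it, bears the formal negative charge and is joined to C6. C6 holds a methoxy group and is drawn doubly bonded to N2, and N2 holds a methyl group. The chain C3, N5, N4, C6, N2 closes on itself, so the product carries a five-membered ring. Within that ring, C6-N2 drops to a single bond, N4-C6 rises to a double bond, and C3-N5, triple in the reactant, is drawn double. As drawn, from left to right, this step is a ring closure of an N-imidoyl nitrile imine to a 4H-1,2,4-triazole.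

Several questions are open. How far has the new bond come at the saddle point, and how far have the other three moved with it? Do the charges on C3 and N2 shift on the way there? How high is the climb, and where does the step end?

Bond orders are Wiberg bond orders in the IAO basis and charges are IAO charges, at B3LYP-D3(BJ)/def2-SVP. The optimised transition state has C3-N2 measuring 2.44 Å at the transition state, against C3-N2 measuring 1.39 Å at the product end of the path. The same structure shows a bond order of 0.18 for C3-N2 at the transition state, and C3-N2 has covered 13% of the way to its product bond order. Three other bonds of the ring stand at a bond order of 1.14 for N4-C6, a bond order of 2.20 for C3-N5 and a bond order of 1.63 for C6-N2. This is an early transition state, and the path has a single stage.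

At one end of the new bond, the calculation has C3 with a charge of 0.10 e at the reactant end of the path and C3 with a charge of 0.17 e at the transition state. The other end shows N2 with a charge of -0.42 e at the reactant end of the path and N2 with a charge of -0.40 e at the transition state.

The energies come next. The level is ωB97X-D/def2-TZVP//B3LYP-D3(BJ)/def2-SVP in the gas phase, the energies are given in electronic energy and a barrier is counted from the minimum at the reactant end of the path, unless something else is named. Crossing the saddle point takes a 5.7 kcal/mol barrier at ωB97X-D/def2-TZVP//B3LYP-D3(BJ)/def2-SVP in the gas phase, in electronic energy, above the minimum at the reactant end of the path. The step ends with a reaction energy of -55.7 kcal/mol at ωB97X-D/def2-TZVP//B3LYP-D3(BJ)/def2-SVP in the gas phase, in electronic energy, between the minima at the two ends of the path.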